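The five-membered ring of `CO[c:7]1[cH:8][cH:9]o[cH:5]1` carries a methoxy group on C7. C7 lies between C5 and C8, and both C5 and C9 are bonded to the ring oxygen. In `C[CH:1]=[O:2]` the carbonyl carbon C1 bears a methyl group and a hydrogen, and O2 is its doubly bonded neighbour.

What has to happen to reach `CO[C:7]1=[CH:8][C@@H:9]2[O:2][C@H:1](C)[C@H:5]1O2`? C5-C1 forms and C9-O2 forms. C7-C8 rises to a double bond, while C1-O2 drops to a single bond. The reacting atoms close a ring of six atoms at the transition state, which has the endo shape. The whole change is written as `CO[c:7]1[cH:8][cH:9]o[cH:5]1.C[CH:1]=[O:2]>>CO[C:7]1=[CH:8][C@H:9]2O[C@@H:5]1[C@@H:1](C)[O:2]2`.

How high is the saddle point, and against which starting point is it counted? An energy needs a convention: unless something else is named, an energy here is an electronic energy at ωB97M-V/def2-TZVP on geometries from B3LYP-D3(BJ)/def2-SVP in the gas phase, and a barrier is counted from the separated molecules. The calculation then finds a barrier in electronic energy above the separated molecules at ωB97M-V/def2-TZVP//B3LYP-D3(BJ)/def2-SVP in the gas phase that comes to 20.8 kcal/mol.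

What does the count look like when the two partners have already met? From that other zero the same saddle point shows a barrier in electronic energy above the complex of the two partners at ωB97M-V/def2-TZVP//B3LYP-D3(BJ)/def2-SVP in the gas phase that comes to 23.5 kcal/mol.

How far apart do the two zeros lie at the level of the geometries? There, counted from the complex of the two partners the barrier in electronic energy at B3LYP-D3(BJ)/def2-SVP in the gas phase is 4.7 kcal/mol higher than counted from the separated molecules. The depth of the complex is no sharp number here: in a double-zeta basis close partners borrow each other's basis functions, and that lowers both the complex and the transition state by a few kcal/mol against the separated molecules.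

What do other levels make of the same geometries? Side by side, on the geometries optimised at B3LYP-D3(BJ)/def2-SVP, the saddle point's and those of the minima on both sides, the barrier in electronic energy above the separated molecules in the gas phase comes to 19.2 kcal/mol at B3LYP-D3(BJ)/def2-SVP, 17.8 kcal/mol at B3LYP-D3(BJ)/6-31G(d), 15.4 kcal/mol at PBE0-D3(BJ)/def2-SVP and 20.8 kcal/mol at ωB97M-V/def2-TZVP.

How does each of the two double-zeta alternatives stand against the geometry's own level? For one of them, set against B3LYP-D3(BJ)/def2-SVP, B3LYP-D3(BJ)/6-31G(d)//B3LYP-D3(BJ)/def2-SVP lowers the barrier, counted from the separated molecules, by 1.4 kcal/mol, both in electronic energy in the gas phase. For the other, set against B3LYP-D3(BJ)/def2-SVP, PBE0-D3(BJ)/def2-SVP//B3LYP-D3(BJ)/def2-SVP lowers the barrier, counted from the separated molecules, by 3.7 kcal/mol, both in electronic energy in the gas phase.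

What does a surrounding medium do to the barrier? For toluene in one continuum description, going from the gas phase to a conductor-like polarizable continuum model of toluene at B3LYP-D3(BJ)/def2-SVP, in electronic energy, moves the barrier, counted from the separated molecules, by 0.3 kcal/mol, which counts as about the same. In the other description of toluene, going from the gas phase to the SMD (solvation model based on density) continuum model of toluene at B3LYP-D3(BJ)/def2-SVP, in electronic energy, moves the barrier, counted from the separated molecules, by 0.3 kcal/mol, which counts as about the same.

And acetonitrile? Here going from the gas phase to a conductor-like polarizable continuum model of acetonitrile at B3LYP-D3(BJ)/def2-SVP, in electronic energy, moves the barrier, counted from the separated molecules, by 0.5 kcal/mol, which counts as about the same. Finally, going from the gas phase to the SMD (solvation model based on density) continuum model of acetonitrile at B3LYP-D3(BJ)/def2-SVP, in electronic energy, moves the barrier, counted from the separated molecules, by 0.7 kcal/mol, which counts as about the same.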